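`CO[C:8]1=[C:2](F)[CH2:5][S:1](=O)(=O)[CH2:4]1>>CO[C:8]([C:2](F)=[CH2:5])=[CH2:4].O=[S:1]=O`

`CO[C:8]1=[C:2](c2ncco2)[CH2:5][S:1](=O)(=O)[CH2:4]1>>CO[C:8]([C:2](c1ncco1)=[CH2:5])=[CH2:4].O=[S:1]=O`

Each of the two reactions drawn here, read from left to right, is a cheletropic loss of sulfur dioxide from a 3-sulfolene to a diene.

Both the fluoro member and the oxazol-2-yl member start from a five-membered ring of four carbon atoms and one sulfur atom. The ring runs from S1 through C5, C2, C8 and C4 back to S1. S1 carries two oxygen atoms, C5 and C4 are methylene carbons, a double bond joins C2 and C8, and C8 bears a methoxy group. In both reactions two bonds break, C5-S1 and C4-S1, and none forms. C5-C2 rises to a double bond, C8-C4 rises to a double bond, and C2-C8 drops to a single bond. The one group that is changed stands on C2: a fluorine atom in the fluoro member, and in the oxazol-2-yl member a five-membered ring of three carbons, one nitrogen and one oxygen, bound through the carbon between nitrogen and oxygen. C2 has no bond to S1; it stands next to C5, an atom that loses its bond to S1. Each reaction gives sulfur dioxide, made up of S1 and its two oxygen atoms, and an open-chain diene. In that diene C5 and C4 are terminal methylene carbons, C2 bears the changed group and C8 bears the methoxy group.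

No structure is optimised anew for either level: the geometries are those of B3LYP-D3(BJ)/def2-SVP; the barriers are given in electronic energy, in the gas phase; which barrier is the lower is said only for gaps over 1.0 kcal/mol; both members' barriers are counted from the reactant at its lowest located minimum.

At B3LYP/def2-SVP, the fluoro member has a barrier of 19.5 kcal/mol and the oxazol-2-yl member one of 19.9 kcal/mol, a gap of 0.4 kcal/mol: too close to call.

For the fluoro member the barrier at B3LYP-D3(BJ)/def2-SVP is 19.5 kcal/mol, for the oxazol-2-yl member it is 20.6 kcal/mol, a gap of 1.1 kcal/mol with the fluoro member as the lower.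

Going from B3LYP/def2-SVP to B3LYP-D3(BJ)/def2-SVP, the barrier of the fluoro member moves by 0.0 kcal/mol, that of the oxazol-2-yl member by +0.7 kcal/mol; the gap between the two, counted as the oxazol-2-yl member's barrier less the fluoro member's, changes from +0.4 kcal/mol to +1.1 kcal/mol, by 0.7 kcal/mol.

Among 438 counted pairs that 294 reactions of the class form, a barrier's move has a median size of 0.6 kcal/mol, a gap's move one of 0.5 kcal/mol, and eight of ten gaps move by no more than 1.1 kcal/mol; where the gap is called at B3LYP/def2-SVP, in 287 pairs, the order holds at B3LYP-D3(BJ)/def2-SVP in 233, turns in none and is too close to call in 54; the class's count takes in this pair too.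

For a further pair of this class, what the gap is at B3LYP/def2-SVP serves as the estimate at B3LYP-D3(BJ)/def2-SVP, and eight of ten stay within 1.1 kcal/mol of that; a barrier by itself moves by 0.6 kcal/mol in the median, more than a gap (0.5 kcal/mol) but less than twice as far; what is counted is what the change of level does to a pair's gap, not the error of either level.

This pair's own move of the gap, 0.7 kcal/mol, lies within the 1.1 kcal/mol that covers eight cases of ten; and an order that cannot be called at B3LYP/def2-SVP is called at B3LYP-D3(BJ)/def2-SVP: the lower barrier is the fluoro member's.

How often such an estimate holds was counted on some computed cases of the class; for further cases it may hold less often.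

With the geometries unchanged, a better level, ωB97M-V/def2-TZVP, gives barriers of 32.4 kcal/mol for the fluoro member and 33.5 kcal/mol for the oxazol-2-yl member.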